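How high is the barrier of this step, and what margin do I keep on a further step of its kind?

Let's begin with the groups on and next to the reacting atoms, which you can read straight off the drawing: `CC[C:6](/[CH:5]=[N:9]/c1ccc(C#N)cc1)=[N+:4]=[N-:1]>>CC[c:6]1[cH:5][n:9](-c2ccc(C#N)cc2)[n:1][n:4]1`. The step drawn here, read from left to right, is a ring closure of an alpha-diazoimine to a 1,2,3-triazole.

One molecule stands on the left and one on the right, and both sides hold the same atoms. In the reactant, C6 bears an ethyl group and the diazo group, whose inner nitrogen is N4 and whose terminal nitrogen is N1. As drawn, N4 carries a formal plus charge and N1 a formal minus charge. The other neighbour of C6 is C5, a carbon with one hydrogen. C5 is the carbon of the imine, and N9 is its nitrogen. N9 bears a phenyl ring with a cyano group at the para position.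

Now count along the chain from the terminal nitrogen: N1, N4, C6, C5, N9. That makes five atoms, with a nitrogen at each end. One new bond forms, N9-N1, and it joins those two ends. C5-C6, a single bond in the reactant, rises to a double bond. N9-C5, a double bond in the reactant, drops to a single bond, and so does C6-N4. What is new in the product is a five-membered ring with three nitrogens in a row, and N9 now bears N1 beside its aryl group and C5.

Both barriers start from the minimum at the reactant end of the path; B3LYP-D3(BJ)/def2-SVP is the level of geometries, harmonic frequencies and energies alike; the gas is ideal, 1 atm, 298.15 K; in this class one molecule passes through the saddle point. Three terms lead from the electronic barrier to the free energy of activation: zero-point energy, thermal enthalpy, and minus the temperature times the entropy, each as a change. This step's barrier: 7.2 kcal/mol in electronic energy, 7.6 kcal/mol in free energy; the correction is +0.4 kcal/mol. A lone molecule gives up neither its translation nor much of its rotation on the way up, so the entropy term stays small: +1.3 kcal/mol. The class is counted over 39 steps: their median correction is +0.8 kcal/mol, and four in five of them fall between +0.2 kcal/mol and +1.1 kcal/mol; the step told here lies inside that range. A margin of 0.6 kcal/mol around the electronic barrier plus 0.8 kcal/mol took in at least four in five of these steps: keep it for a further step. This step's own sum, 8.0 kcal/mol, misses the computed 7.6 kcal/mol by 0.4 kcal/mol: inside the margin.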